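The forecaster discussed here could see the structures of the reactant and the products, the two bonds that change, the level and the medium; it could see no number from the calculation. The step as drawn is `Fc1ccc(c(-c2nc(c3ccccc3n2)N[C@H]2C[C@H](CO)[N:6](CCC[CH2:9][Br:5])C2)c1)O>>c1c(F)ccc(O)c1-c1nc2ccccc2c(N[C@H]2C[C@@H]([N+:6]3(C2)[CH2:9]CCC3)CO)n1.[Br-:5]`. Read left to right, the step is a cyclisation in which an amine expels bromide from its own chain. The reactant holds a five-membered ring with one nitrogen in it. That nitrogen is N6, and its chain of four carbons carries Br5 on the terminal carbon C9. The bond N6-C9 forms and C9-Br5 breaks. The product as drawn holds two five-membered rings that share one positively charged nitrogen, beside a bromide anion.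

The forecaster reasoned that two neutral groups would become a cation and an anion, with only the molecule itself to stabilise that separation in the gas phase. It reasoned that the transition state should therefore be strongly polar and fairly late, with the carbon-bromine bond much stretched. The forecaster judged that bromide should be a good leaving group and that closing a five-membered ring should be easy. It argued that a fairly basic N6 should lower the barrier too. The forecaster also thought that the large aromatic part could help stabilise the developing charge. Against this, the forecaster expected some hindrance at N6 from its ring substituent, and it expected the short tether to bend the arrangement of nitrogen, carbon and bromine. It thought that internal contacts in the reactant might raise the barrier slightly. The forecaster guessed a value for the barrier from that balance, and it guessed lengths for N6-C9 and C9-Br5 that should suit a late transition state.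

The neural network potential OrbMol v2 gave the energies and structures. The scale is gas-phase electronic energy, from the path's first minimum. How high is the step? The calculation finds a barrier of 22.6 kcal/mol. The blind guess of 23.0 kcal/mol for the barrier lay 0.4 kcal/mol too high. The step also has a reaction energy of -6.3 kcal/mol from start to end of the path, where the products stay together as an ion pair. The path was traced from a single initial conformer.

Wiberg bond orders were taken from GFN2-xTB. How far have N6-C9 and C9-Br5 changed at the transition state? The two bonds show a bond order of 0.30 for N6-C9 at the transition state and a bond order of 0.57 for C9-Br5. By these bond orders, the transition state lies earlier than the forecaster expected.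

And the distances? For the new bond the computed geometries show N6-C9 measuring 1.51 Å at the path's end and an N6-C9 distance of 2.07 Å at the saddle point. The guess of 2.05 Å for N6-C9 proved 0.02 Å too short. For the bond that breaks, the optimised structures have C9-Br5 of length 1.95 Å in the path's first minimum and a C9-Br5 distance of 2.47 Å at the saddle. The forecast of 2.60 Å for C9-Br5 lay 0.13 Å too long. The potential was fitted to ωB97M-V with def2-TZVPD.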